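`C/[CH:4]=[S+:6]/[O-:3].CC(=O)[C:1]#[CH:9]`

Two new bonds have to be made here: C4-C9 forms and O3-C1 forms. In the same step C4-S6 drops to a single bond and C9-C1 drops to a double bond. The whole change is `C/[CH:4]=[S+:6]/[O-:3].CC(=O)[C:1]#[CH:9]>>CC(=O)[C:1]1=[CH:9][C@@H:4](C)[S:6][O:3]1`.

One molecule is `C/[CH:4]=[S+:6]/[O-:3]`, the oxide of thioacetaldehyde. Its reacting atoms run in a line of three, from C4 through S6 to O3. C4 carries a methyl group and one hydrogen. S6 carries a formal positive charge and O3 a formal negative charge. As drawn, the methyl group stands trans to O3 across the carbon-sulfur double bond. C4 and O3 are the two ends of this unit, and S6 sits between them.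

The other molecule is `CC(=O)[C:1]#[CH:9]`, a methyl ketone with a terminal triple bond. C1 and C9 are the two carbons of that triple bond. C1 is the substituted one: it carries the acetyl group, whose carbonyl carbon is bonded directly to it. C9 is the end of the chain and carries one hydrogen. Each molecule thus brings one group on a reacting carbon: the methyl group on C4 and the acetyl group on C1.

The product is `CC(=O)[C:1]1=[CH:9][C@@H:4](C)[S:6][O:3]1`. Its ring has five atoms, in the order C1, C9, C4, S6, O3, and it carries no formal charges. The acetyl group stays on C1, which is now a ring carbon lying between O3 and C9. C9 keeps its hydrogen. The methyl group stays on C4, which keeps its hydrogen as well and is now a stereocentre, with C9 and S6 as its ring neighbours. Sulfur and oxygen stand side by side in the ring, S6 between C4 and O3.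

This reaction's class has a card, which rests on 44 reactions of our own computing; each is, as drawn, a 1,3-dipolar cycloaddition of a sulfine (a thiocarbonyl oxide) to an alkyne, and has a path that joins its two ends; all of them are computed here along the path that bonds the substituted carbon of the alkyne to the oxygen end of the dipole, and vary in the group trans to the oxygen on the thiocarbonyl S-oxide's hydrogen-bearing carbon and in the group on the triple bond. A barrier counts from the separated molecules; all energies are electronic, at ωB97M-V/def2-TZVP//B3LYP-D3(BJ)/def2-SVP in the gas phase. The card's barriers have a median of 17.9 kcal/mol; eight of ten lie between 15.9 kcal/mol and 20.4 kcal/mol. How far such an estimate carries, the members show: left out in turn and given the median of the others, they are missed by 1.3 kcal/mol on the mean; for 75% of them the estimate lies within two kcal/mol. This reaction's own estimate, made without it, is 18.0 kcal/mol. The barrier from the calculation itself is 17.1 kcal/mol. This barrier lies inside the span in which eight of ten of the card's barriers lie. The estimate missed by 0.9 kcal/mol, too high; that is about as large as the card's mean error of 1.3 kcal/mol. At the saddle point, C4-C9: between 2.06 Å and 2.24 Å in eight of ten of the card's reactions, 2.10 Å by the card's estimate, 2.07 Å in the calculation; O3-C1: between 2.13 Å and 2.42 Å in eight of ten of the card's reactions, 2.35 Å by the card's estimate, 2.39 Å in the calculation. By how far its bonds have changed, this is an early transition state.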